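`C[C@@:3]1(C#N)[CH2:8][CH:7]=[N:1]1>>C/[C:3](C#N)=[N:1]/[CH:7]=[CH2:8]`

`C[C@:3]1(c2ccccc2)[CH2:8][CH:7]=[N:1]1>>C/[C:3](c1ccccc1)=[N:1]/[CH:7]=[CH2:8]`

The pair shown is made of two reactions of a single class: from left to right as drawn, a four-electron ring opening of a 1-azetine each time.

The cyano member and the phenyl member have the same four ring atoms and the same changes of bonds between them. The left-hand side of each reaction is a four-membered ring of one nitrogen and three carbons. Around the ring the atoms run N1, C3, C8, C7, with a double bond between C7 and N1 and single bonds along the other three edges. The right-hand side of each reaction is an open chain running C8, C7, N1, C3, with a methylene end at C8. The C3-C8 bond breaks, and no bond forms between atoms that were unconnected on the left-hand side. C8-C7 rises to a double bond, N1-C3 rises to a double bond, and C7-N1 drops to a single bond. The one group changed stands on C3: a cyano group in the cyano member, a phenyl group in the phenyl member. On each side it is bonded directly to C3, an atom whose bonds change. On the left-hand side C3 is a ring atom with N1 and C8 as its ring neighbours. On the right-hand side C3 is the chain end, double-bonded to N1 and three bonds away from C8.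

The structures of reactants and products were optimised once, in the gas phase, and both media use them; both reaction energies are defined alike: the difference between the reactant and the product, each at its lowest located minimum, with the left-hand side subtracted; lower means more negative or less positive, and a lower member is named only where the two differ by more than 1.0 kcal/mol; the four reaction energies are electronic energies, computed at B3LYP-D3(BJ)/def2-SVP.

In the gas phase, -12.2 kcal/mol is computed as the reaction energy of the cyano member, -9.9 kcal/mol as that of the phenyl member; the difference comes to 2.3 kcal/mol, and the lower value belongs to the cyano member.

The cyano member's reaction energy in a conductor-like polarizable continuum model of toluene amounts to -10.7 kcal/mol, the phenyl member's to -9.8 kcal/mol, 0.9 kcal/mol from each other: no lower member is named.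

The difference, the phenyl member's reaction energy less the cyano member's, is what a formal exchange would cost or give: the phenyl member's reaction forwards together with the cyano member's backwards.

On going from the gas phase to the conductor-like model of toluene the reaction energy of the cyano member shifts by +1.5 kcal/mol, the one of the phenyl member by +0.1 kcal/mol; that takes the difference from +2.3 kcal/mol to +0.9 kcal/mol: a change of 1.4 kcal/mol.

From 264 reactions of this class 313 pairs were formed and counted: 0.2 kcal/mol is the median size of a difference's change, 0.5 kcal/mol that of a reaction energy's shift; in eight pairs out of ten the change is 0.5 kcal/mol or less; a lower member is named in the gas phase in 232 pairs; in the conductor-like model of toluene that member stays lower in 225, gives way in none, and the call is too close in 7; that count includes this pair.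

For one more pair from the class, take the difference in the conductor-like model of toluene to be its value in the gas phase: within 0.5 kcal/mol of that value eight times out of ten; the lower member stays the lower in 225 of 232 pairs that can be ranked; one reaction energy alone shifts by 0.5 kcal/mol in the median, at least double the 0.2 kcal/mol of a difference; the counts compare one setting with the other and give no verdict on the continuum model.

This pair's own difference changes by 1.4 kcal/mol between the two settings, outside the rule's 0.5 kcal/mol; the cyano member lies lower in the gas phase, while in the conductor-like model of toluene no lower member can be named.

How often such an estimate holds was counted on some computed cases of the class; for further cases it may hold less often.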